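Put the chloro member on the board and read it with me: `Cl[c:7]1o[cH:2][cH:3][cH:5]1.Clc1ccccc1[CH:6]=[O:9]>>Clc1ccccc1[C@@H:6]1[C@H:2]2O[C@:7](Cl)([CH:5]=[CH:3]2)[O:9]1`. Which groups sit on or next to the reacting atoms? In `Cl[c:7]1[cH:5][cH:3][cH:2]o1` the five-membered ring holds one oxygen, and the two neighbours of that oxygen are C2 and C7. C2 bears a hydrogen, and C7 bears the chlorine. C3 and C5 complete the ring, each with its hydrogen, C3 joined to C2 and C5 joined to C7. In the partner `[O:9]=[CH:6]c1ccccc1Cl`, C6 is the aldehyde carbon and O9 is its oxygen. C6 bears a hydrogen and a benzene ring, and that ring has a chlorine on the carbon next to the one joined to C6.

What must change? Two bonds form, C2-C6 and C7-O9, and the reacting atoms C2, C3, C5, C7, O9 and C6 make a ring of six atoms at the transition state. C6-O9 drops to a single bond. C2-C3 and C5-C7 drop to single bonds as well, and C3-C5 rises to a double bond. The ring oxygen keeps both its bonds and ends as a bridge between C2 and C7 in the product `Clc1ccccc1[C@H]1O[C@@]2(Cl)C=C[C@@H]1O2`.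

What differs from member to member? One thing: the group on C7, itself a reacting atom. The aldehyde is one and the same in all five. Here are the ring partners in turn: chloro `Cl[c:7]1[cH:5][cH:3][cH:2]o1`, ethyl `CC[c:7]1[cH:5][cH:3][cH:2]o1`, bromo `Br[c:7]1[cH:5][cH:3][cH:2]o1`, methoxy `CO[c:7]1[cH:5][cH:3][cH:2]o1` and methylthio `CS[c:7]1[cH:5][cH:3][cH:2]o1`. Sort them by the atom that joins the group to C7. Chloro and bromo place a halogen there. Methoxy and methylthio place an oxygen and a sulfur, each carrying a methyl group. Ethyl places a carbon.

Three questions are now open for you. How high is each barrier? How far has each new bond come at the transition state? And which distance there goes along with the barrier?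

A word on the energies: here the level is ωB97M-V/def2-TZVP//B3LYP-D3(BJ)/def2-SVP in the gas phase, energies are told in electronic energy and a barrier is measured from the separated molecules, save where something else is named. How high, then? The calculation arranges the five in rising order of the barrier in electronic energy above the separated molecules at ωB97M-V/def2-TZVP//B3LYP-D3(BJ)/def2-SVP in the gas phase: the methoxy member, 12.2 kcal/mol; the methylthio member, 18.1 kcal/mol, and the ethyl member, 18.9 kcal/mol, about the same; the chloro member, 21.3 kcal/mol, and the bromo member, 22.0 kcal/mol, about the same. Across the series that spans a range of 9.8 kcal/mol between the lowest and the highest value of the barrier in electronic energy above the separated molecules at ωB97M-V/def2-TZVP//B3LYP-D3(BJ)/def2-SVP in the gas phase in the series.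

Now the new bonds. To say how far each has come you need a measure, and by bond order is meant the Wiberg bond order in the IAO basis, at B3LYP-D3(BJ)/def2-SVP. Take the carbon-carbon bond: in rising order of the share of its change in bond order that C2-C6 has made at the transition state: the chloro member, 63%, and the bromo member, 64%, and the ethyl member, 64%, and the methoxy member, 67%, about the same; the methylthio member, 73%. Then the carbon-oxygen bond: in rising order of the share of its change in bond order that C7-O9 has made at the transition state: the methoxy member, 31%; the methylthio member, 38%, and the chloro member, 40%, and the bromo member, 41%, and the ethyl member, 43%, about the same. Which of the two has come further within one member? Look at the methoxy member: at the transition state of the methoxy member, C2-C6 is further along than C7-O9. And where on the path does the saddle point stand? The transition state is central in all five members.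

Now the distances, beginning with the carbon-carbon bond. In rising order of the length of C2-C6 at the transition state: the methylthio member, 1.77 Å; the methoxy member, 1.82 Å; the bromo member, 1.86 Å, and the chloro member, 1.87 Å, and the ethyl member, 1.88 Å, about the same. Does the barrier go along with the C2-C6 distance? Among the five members, in five of the six pairs that differ in both, the lower barrier in electronic energy above the separated molecules at ωB97M-V/def2-TZVP//B3LYP-D3(BJ)/def2-SVP in the gas phase goes with the shorter C2-C6 distance at the transition state, in the other one with the longer; in two further pairs the barrier differs though that distance does not. Now the other new bond. In rising order of the length of C7-O9 at the transition state: the ethyl member, 1.97 Å, and the bromo member, 1.98 Å, and the chloro member, 1.98 Å, about the same; the methylthio member, 2.05 Å; the methoxy member, 2.10 Å. And does the barrier go along with the C7-O9 distance? Among the five members, in every pair that differs in both, the lower barrier in electronic energy above the separated molecules at ωB97M-V/def2-TZVP//B3LYP-D3(BJ)/def2-SVP in the gas phase goes with the longer C7-O9 distance at the transition state; in two further pairs the barrier differs though that distance does not.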